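`CC(C)(c1cccc(Cl)c1)[C:3]#[CH:7].C[S:8][OH:2]>>CC(C)(c1cccc(Cl)c1)[C:3](=[CH2:7])[S@@:8](C)=[O:2]`

`CCCC(C)(C)[C:3]#[CH:7].C[S:8][OH:2]>>CCCC(C)(C)[C:3](=[CH2:7])[S@:8](C)=[O:2]`

Each of the two reactions drawn here, read from left to right, is a syn addition of a sulfenic acid to an alkyne over five centres, giving the vinyl sulfoxide.

The one change between the two structures is a single group on the carbon bonded to C3: the 3-chlorophenyl member carries a 3-chlorophenyl ring there, the propyl member an unbranched propyl chain. That carbon also bears two methyl groups in each alkyne. Both alkynes are terminal, with a hydrogen on C7 and the substituted carbon on C3. The varied group sits next to C3, an atom that gains a bond, and none of the group's own atoms gains or loses one. In the 3-chlorophenyl member the chlorine stands on the ring, meta to the point of attachment. Both reactions share one partner, the sulfenic acid with a methyl group on S8 and the hydrogen H2 on O2.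

The five centres are H2, O2, S8, C3 and C7. Two bonds form, C7-H2 and C3-S8, and one breaks, O2-H2, while C7-C3 drops to a double bond. The sulfur-oxygen link, drawn single in the acid, is drawn double in the product. The products are the two vinyl sulfoxides: S8 carries the methyl group, O2 and C3, and C7 is a terminal methylene carbon holding the former H2.

Every barrier below is an electronic energy in the gas phase; which barrier is the lower is said only for gaps over 1.0 kcal/mol; both members' barriers are counted from the separated molecules; no structure is optimised anew for either level: the geometries are those of B3LYP-D3(BJ)/def2-SVP.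

At B3LYP-D3(BJ)/def2-SVP the barrier is 3.2 kcal/mol for the 3-chlorophenyl member and 6.2 kcal/mol for the propyl member, a gap of 3.0 kcal/mol with the 3-chlorophenyl member as the lower.

For the 3-chlorophenyl member the barrier at ωB97M-V/def2-TZVP is 9.5 kcal/mol, for the propyl member it is 12.7 kcal/mol, a gap of 3.2 kcal/mol with the 3-chlorophenyl member as the lower.

The change from B3LYP-D3(BJ)/def2-SVP to ωB97M-V/def2-TZVP moves the 3-chlorophenyl member's barrier by +6.3 kcal/mol and the propyl member's by +6.5 kcal/mol: the gap (the propyl member's barrier less the 3-chlorophenyl member's) goes from +3.0 kcal/mol to +3.2 kcal/mol and so moves by 0.2 kcal/mol.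

Among 212 counted pairs that 169 reactions of the class form, the sizes of the moves have these medians: 6.2 kcal/mol for a barrier, 0.3 kcal/mol for a gap; for eight of ten gaps the move is 0.6 kcal/mol or less; where the gap is called at B3LYP-D3(BJ)/def2-SVP, in 99 pairs, the order holds at ωB97M-V/def2-TZVP in 91, turns in none and is too close to call in 8; the count holds this pair too.

If a further pair of this class is in question, the gap at B3LYP-D3(BJ)/def2-SVP carries over to ωB97M-V/def2-TZVP as it is, within 0.6 kcal/mol in eight cases of ten; the barriers themselves move at least twice as far: 6.2 kcal/mol in the median against 0.3 kcal/mol; these numbers are on the change of level alone, not on how true either level is.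

This pair's own move of the gap, 0.2 kcal/mol, lies within the 0.6 kcal/mol of eight in ten; the 3-chlorophenyl member has the lower barrier at B3LYP-D3(BJ)/def2-SVP and at ωB97M-V/def2-TZVP alike: the order holds.

How often such an estimate holds was counted on some computed cases of the class; for further cases it may hold less often.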